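`C[c:3]1[n:2][cH:8][cH:6][n:11][n:5]1.C[C:1](C)=[CH2:9]`

Start with the drawings, and read them with me. The ring `C[c:3]1[n:2][cH:8][cH:6][n:11][n:5]1` has a methyl group on C3, and C3 sits between N2 and N5. At the other reacting carbon, C6, there is only a hydrogen, with N11 and C8 as neighbours. The alkene has a bare methylene end, C9, and a substituted end, C1. Two bonds form, C3-C9 and C6-C1. What have we changed between the two reactions? The methyl member uses the alkene `[CH2:9]=[C:1](C)C`, with a second methyl group on C1. The methylthio member uses the alkene `C=C(C)SC`, with a methylthio group in that place. You can see that the change sits directly on an atom that gains a bond.

What would you expect from the structures alone? The forecaster reasoned that the nitrogen-rich ring would want an electron-rich alkene. The forecaster argued that the lone pair on sulfur would donate much more strongly than a methyl group. That donation should raise the occupied orbital of the alkene and make the methylthio alkene a much better partner. The forecaster judged that this electronic effect would outweigh the size of the group on C1. The forecaster concluded that the methylthio member would have the lower barrier, and it guessed a size for the gap.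

For the energies that come next, barriers are counted from the separated molecules; unless something else is named they are given in electronic energy, in the gas phase, at ωB97M-V/def2-TZVP//B3LYP-D3(BJ)/def2-SVP. On the direction of the effect, the blind forecast that the methylthio member would have the lower barrier does not hold: the barrier in electronic energy above the separated molecules at ωB97M-V/def2-TZVP//B3LYP-D3(BJ)/def2-SVP in the gas phase for the methylthio member, 22.7 kcal/mol, is higher than that for the methyl member, 20.9 kcal/mol. The blind forecast of 4.0 kcal/mol for the gap by which the methylthio member would lie below the other, both barriers taken in electronic energy above the separated molecules at ωB97M-V/def2-TZVP//B3LYP-D3(BJ)/def2-SVP in the gas phase, came out 5.8 kcal/mol too large. Set side by side, the barrier in electronic energy above the separated molecules at ωB97M-V/def2-TZVP//B3LYP-D3(BJ)/def2-SVP in the gas phase of the methylthio member lies 1.8 kcal/mol above that of the methyl member.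

Now look at the two transition states. By bond order is meant the Wiberg bond order in the IAO basis, by charge the IAO charge, at B3LYP-D3(BJ)/def2-SVP. Take C1, the atom that carries the group we changed. The charge on C1 at the transition state of the methylthio member, -0.05 e, is more negative than that at the transition state of the methyl member, 0.07 e. And the two forming bonds? At the transition state of the methylthio member, C3-C9 is further along than C6-C1. How evenly do they change? The synchronicity at the transition state of the methyl member, 0.91, is larger than that at the transition state of the methylthio member, 0.77. What else can you compare at this point? The two members are about the same in the mean share of their change in bond order that the two forming bonds have made, the charge on C3, the charge on C6 and the charge on C9, all at the transition state. Where on the path do these structures stand? The transition state is central in both members.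

Where does the step end? The reaction energy in electronic energy between the separate, relaxed molecules of the two sides at ωB97M-V/def2-TZVP//B3LYP-D3(BJ)/def2-SVP in the gas phase for the methylthio member, -13.8 kcal/mol, is higher than that for the methyl member, -17.1 kcal/mol. To close, weigh one further pair of barriers for yourself: the barrier in electronic energy above the separated molecules at B3LYP-D3(BJ)/def2-SVP in the gas phase for the methyl member, 17.6 kcal/mol, and that for the methylthio member, 18.3 kcal/mol, are about the same.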